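Look at the reactant `C[C:2]1(NO)[C:6](=O)[CH:5]1[NH2:1]` and take stock of what sits where. You have a ring of three carbon atoms. C6 is the carbonyl carbon. C2 carries a methyl group and a hydroxylamino group. C5 carries one hydrogen and the primary amino group whose nitrogen is N1. Now look at the product `C/[C:2](NO)=[CH:5]\[C:6](=O)[NH2:1]`. The ring is gone, the chain is open, and N1 sits on C6, which makes a primary amide of the carbonyl group.

Which bonds have to change? Read them off the two drawings. C6-N1 forms. C6-C2 breaks, and this opens the ring. N1-C5 breaks, and this releases the nitrogen from its old carbon. C2-C5 rises to a double bond. The reacting atoms make a ring of four atoms at the transition state.

What would you expect from the structures alone? A forecaster who saw no numbers reasoned as follows. The forecaster thought that the ring bond at C2 would loosen at the start, because the nitrogen lone pair of the hydroxylamino group could support positive character at C2. It reasoned that the lone pair of N1 could then reach across to C6 and build a bridge. The forecaster expected the new bond to nitrogen to come before the loss of the old one, since this would avoid an unsupported positive carbon at C5. The forecaster pictured ring cleavage and nitrogen shift as two separate events over one saddle, so the path should run in two stages. The saddle was expected to be central, since the opening should be cheap while the shift would still need a partly built bridge. The forecaster judged that the relief of the small ring and the substituent on C2 should keep the barrier down.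

Now follow the path itself. Two conventions come ahead of any number. For the energies, the level is B3LYP-D3(BJ)/def2-SVP in the gas phase and the energies are given in electronic energy, unless something else is named; a barrier is counted from the minimum at the reactant end of the path. For the bonding, the charges are IAO charges and the bond orders are of Wiberg's kind, in the IAO basis.

Where do the three bonds stand on the way up? Watch the distance from N1 to C6 and the ring bond beside it: at 24% of the stretch of the path in which the bonds change the electronic energy at B3LYP-D3(BJ)/def2-SVP in the gas phase is 32.1 kcal/mol above the minimum at the reactant end of the path, with C6-N1 at 1.79 Å (bond order 0.40), C6-C2 at 1.58 Å (0.84), N1-C5 at 1.48 Å (0.93). The forecast that the ring bond would loosen before N1 reached across does not hold: here C6-N1 is already partly formed while C6-C2 is still largely intact.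

How high is the top? The calculation finds a 47.9 kcal/mol barrier in electronic energy above the minimum at the reactant end of the path at B3LYP-D3(BJ)/def2-SVP in the gas phase. With the second method on the same geometries you get a 52.2 kcal/mol barrier in electronic energy above the minimum at the reactant end of the path at ωB97M-V/def2-TZVP//B3LYP-D3(BJ)/def2-SVP in the gas phase. As for the height, the blind forecast of 30.0 kcal/mol for the barrier in electronic energy above the minimum at the reactant end of the path at B3LYP-D3(BJ)/def2-SVP in the gas phase was 17.9 kcal/mol too low.

Where on the path does that top lie? The transition state comes at 57% of the stretch of the path in which the bonds change. The blind forecast that the transition state would be central holds: judged by how far the bond changes have come, the transition state is central.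

What about the sequence at nitrogen? Here the forecast that C6-N1 would change before N1-C5 along the path holds: along the path C6-N1 changes before N1-C5. And the shape of the whole motion? The forecast that the path would run in two stages does not hold: along the path the bonds change in one stage.

Walk on to the far end of the stretch and look at the same three bonds once again, the amide bond in particular: at 100% of the stretch of the path in which the bonds change the electronic energy at B3LYP-D3(BJ)/def2-SVP in the gas phase is 1.5 kcal/mol above the minimum at the reactant end of the path, with C6-N1 at 1.40 Å (bond order 1.12), C6-C2 at 2.31 Å (0.06), N1-C5 at 2.21 Å (0.06).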